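The question is how high the barrier of this step stands, and how far that number depends on what is counted and from where.

The reaction as drawn is `C=C[N:6]=[N+:1]=[N-:4].C[C:2](C)=[CH:8]C1OCCO1>>C=C[N:6]1[N:1]=[N:4][C@H:8](C2OCCO2)[C:2]1(C)C`. In the azide, N6 carries the vinyl group, N1 is the middle nitrogen and N4 is the terminal one. In the alkene partner, C2 carries two methyl groups, while C8 carries one hydrogen and a five-membered ring with two oxygen atoms. The bonds N6-C2 and N4-C8 form, and a new five-membered ring closes through N6, N1, N4, C8 and C2. The step drawn here, read from left to right, is a 1,3-dipolar cycloaddition of an azide to an alkene.

The forecaster reasoned that azide additions to simple alkenes were slow. One would expect the vinyl group on N6, the methyl groups on C2 and the ring on C8 to stand in the way of the two new bonds. The forecaster concluded that this should push the barrier upward. The forecaster reasoned that two sigma bonds in place of two pi bonds should release energy. It expected the quaternary carbon beside the substituted nitrogen to cost some of that gain. It also expected the vinyl group on N6 to give up part of its conjugation.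

The setting, unless another is named: electronic energy, ωB97M-V/def2-TZVP//B3LYP-D3(BJ)/def2-SVP, the gas phase, with a barrier measured from the separated molecules. The calculation gives an 18.3 kcal/mol barrier above the separated molecules, in electronic energy at ωB97M-V/def2-TZVP//B3LYP-D3(BJ)/def2-SVP in the gas phase. The blind forecast of 24.0 kcal/mol for the barrier in electronic energy above the separated molecules at ωB97M-V/def2-TZVP//B3LYP-D3(BJ)/def2-SVP in the gas phase turned out 5.7 kcal/mol too high.

The answer now goes through the kinds of energy, one at a time. Next in the series stands a 19.1 kcal/mol barrier above the separated molecules, in electronic energy with zero-point energy at ωB97M-V/def2-TZVP//B3LYP-D3(BJ)/def2-SVP in the gas phase. Enthalpy brings an 18.6 kcal/mol barrier above the separated molecules, in enthalpy at ωB97M-V/def2-TZVP//B3LYP-D3(BJ)/def2-SVP in the gas phase. The free energy shows a 32.5 kcal/mol barrier above the separated molecules, in free energy (harmonic, 1 atm) at ωB97M-V/def2-TZVP//B3LYP-D3(BJ)/def2-SVP in the gas phase. Treating the low modes after Grimme leaves a 32.9 kcal/mol barrier above the separated molecules, in free energy (low modes after Grimme, 1 atm) at ωB97M-V/def2-TZVP//B3LYP-D3(BJ)/def2-SVP in the gas phase. The standard state of a free energy names the pressure or concentration to which each dissolved species is referred. Taken to the molar standard state, the harmonic count is a 30.6 kcal/mol barrier above the separated molecules, in free energy (harmonic, 1 M) at ωB97M-V/def2-TZVP//B3LYP-D3(BJ)/def2-SVP in the gas phase, and the count with low modes after Grimme is a 31.0 kcal/mol barrier above the separated molecules, in free energy (low modes after Grimme, 1 M) at ωB97M-V/def2-TZVP//B3LYP-D3(BJ)/def2-SVP in the gas phase.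

That leaves the starting point of the count, since the two partners can first meet in a complex at the reactant end of the path. Counted from the complex of the two partners the barrier in electronic energy at B3LYP-D3(BJ)/def2-SVP in the gas phase is 7.7 kcal/mol higher than counted from the separated molecules. One caution: in a basis of this size each partner borrows the other's basis functions once the two are close, which lowers the complex and the transition state by a few kcal/mol against the separated molecules (basis-set superposition). In the calculation the saddle point lies at a 24.5 kcal/mol barrier above the complex of the two partners, in electronic energy at ωB97M-V/def2-TZVP//B3LYP-D3(BJ)/def2-SVP in the gas phase. The harmonic free energy at the molar standard state shows a 27.4 kcal/mol barrier above the complex of the two partners, in free energy (harmonic, 1 M) at ωB97M-V/def2-TZVP//B3LYP-D3(BJ)/def2-SVP in the gas phase.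

The step ends in the triazoline ring. It has a reaction energy that comes to -26.7 kcal/mol between the minima at the two ends of the path, in electronic energy at ωB97M-V/def2-TZVP//B3LYP-D3(BJ)/def2-SVP in the gas phase. The geometry level assigns it a reaction energy that comes to -22.4 kcal/mol between the minima at the two ends of the path, in electronic energy at B3LYP-D3(BJ)/def2-SVP in the gas phase. The final count shows a reaction energy that comes to -34.0 kcal/mol between the separate, relaxed molecules of the two sides, in electronic energy at ωB97M-V/def2-TZVP//B3LYP-D3(BJ)/def2-SVP in the gas phase. The blind forecast of -24.0 kcal/mol for the reaction energy in electronic energy between the separate, relaxed molecules of the two sides at ωB97M-V/def2-TZVP//B3LYP-D3(BJ)/def2-SVP in the gas phase turned out 10.0 kcal/mol too high.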